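Let us start with what is on the board. We have a four-membered ring, a ketone with one double bond in the ring. With labels it reads `N#C[C@@H:3]1[C:2](=O)[CH:4]=[C:1]1C(F)F`. C2 is the carbonyl carbon. C3, next to it, carries the cyano group and one hydrogen. C1, joined to C3, carries the difluoromethyl group. C4 carries one hydrogen and is joined to C2 and, by the ring double bond, to C1.

Now we push the bonds. C2-C3 breaks. C1-C3 rises to a double bond, C4-C1 drops to a single bond, and C2-C4 rises to a double bond, so C2 ends as the central carbon of a ketene. Both paths change these same bonds, and they part only in the alkene that they leave behind. One path ends in the Z-alkene `N#C/C=C(/C=C=O)C(F)F`, the other in the E-alkene `N#C/C=C(\C=C=O)C(F)F`.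

From the structures one would expect the two paths to differ in the sense of rotation at C3 as the ring opens. The cyano group would rotate inward on the E-alkene path and outward on the Z-alkene path. The forecaster reasoned that the filled orbital of the stretching C2-C3 bond would feed into the empty pi orbital of an inward cyano group. The forecaster thought that this would favour inward rotation electronically. The forecaster argued that outward rotation would place the cyano group cis to the difluoromethyl group, and that this repulsion would already be felt at the transition state. The forecaster mistakenly thought that an inward cyano group would face only the slim hydrogen on C4, when in fact it turns towards the carbonyl carbon C2, across the breaking bond. The forecaster expected that the E-alkene path would have the lower barrier by a margin it could put a figure on.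

The level is ωB97M-V/def2-TZVP//B3LYP-D3(BJ)/def2-SVP in the gas phase and the energies are given in electronic energy, unless something else is named; a barrier is counted from the reactant at its lowest located minimum. On the direction of the gap, the blind forecast that the E-alkene path would have the lower barrier does not hold: the barrier in electronic energy above the reactant at its lowest located minimum at ωB97M-V/def2-TZVP//B3LYP-D3(BJ)/def2-SVP in the gas phase on the Z-alkene path, 21.9 kcal/mol, is lower than that on the E-alkene path, 24.5 kcal/mol. The blind forecast of 2.0 kcal/mol for the gap by which the E-alkene path would lie below the other, both barriers taken in electronic energy above the reactant at its lowest located minimum at ωB97M-V/def2-TZVP//B3LYP-D3(BJ)/def2-SVP in the gas phase, came out 4.6 kcal/mol too large.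

Setting the two barriers next to each other, the barrier in electronic energy above the reactant at its lowest located minimum at ωB97M-V/def2-TZVP//B3LYP-D3(BJ)/def2-SVP in the gas phase of the Z-alkene path lies 2.6 kcal/mol below that of the E-alkene path. The Z-alkene path is favoured over the E-alkene path, of the paths computed.

Now we walk up to the two saddle points and look at what they have in common and where they part. By bond order is meant the Wiberg bond order in the IAO basis, at B3LYP-D3(BJ)/def2-SVP. We begin with the breaking bond, where C2-C3 at the Z-alkene transition state, 2.12 Å, is shorter than that bond at the E-alkene transition state, 2.16 Å. And how far has that bond come? The share of its change in bond order that C2-C3 has made at the E-alkene transition state, 60%, and that at the Z-alkene transition state, 57%, are about the same. For the position of the saddle point along each path, the transition state is central in both paths.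

We move on to the far side of each path, where the reaction energy in electronic energy between the separate, relaxed molecules of the two sides at ωB97M-V/def2-TZVP//B3LYP-D3(BJ)/def2-SVP in the gas phase on the E-alkene path, -10.3 kcal/mol, is lower than that on the Z-alkene path, -9.0 kcal/mol.

Our last stop is the level used for the geometries, where the barrier in electronic energy above the reactant at its lowest located minimum at B3LYP-D3(BJ)/def2-SVP in the gas phase on the E-alkene path, 21.2 kcal/mol, is higher than that on the Z-alkene path, 17.7 kcal/mol.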